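`C[C@@H:7]1[CH:3]=[C:5](c2ccc(F)cc2)[CH2:6][N:8]=[N:2]1`

Two bonds have to break, C7-N2 and C6-N8, and no bond forms between atoms that stand apart in the reactant. The remaining changes are changes of order in bonds that are already there. C7-C3 rises to a double bond, C5-C6 rises to a double bond, C3-C5 drops to a single bond, and N8-N2 goes from a double bond to a triple bond.

The starting molecule is `C[C@@H:7]1[CH:3]=[C:5](c2ccc(F)cc2)[CH2:6][N:8]=[N:2]1`. It is a six-membered ring of four carbons and two neighbouring nitrogens, with one carbon-carbon double bond and one nitrogen-nitrogen double bond. Going round the ring from N2, the atoms are C7, C3, C5, C6 and N8, and N8 then stands next to N2 again. C7 is a saturated carbon with a methyl group and one hydrogen, and it is the stereocentre of the molecule as drawn. C3 is a double-bond carbon with one hydrogen. C5, the other double-bond carbon, bears a phenyl ring with a fluorine atom para to the point of attachment. C6 is a methylene carbon and lies beside N8.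

The ring opens to two molecules: the open-chain diene `C/[CH:7]=[CH:3]/[C:5](c1ccc(F)cc1)=[CH2:6]` and dinitrogen, `[N:8]#[N:2]`, which holds N2 and N8 and nothing else. The methyl group stays on C7, which is now a double-bond carbon with one hydrogen, and the stereocentre of the reactant is gone. That double bond, between C7 and C3, is drawn in the (E) form. C3 keeps its hydrogen. The fluorophenyl group stays on C5, now an inner carbon of the diene, and C6 becomes the methylene end of the chain.

As drawn, this reaction is a retro-Diels-Alder loss of dinitrogen from a 3,6-dihydropyridazine to a diene; a card of that class is counted over 36 such reactions that we have computed ourselves, each with a path that joins its two ends; all of them are computed here along the path that forms the new stereogenic double bond in the (E) form, start from a 3,6-dihydropyridazine with groups beside nitrogen and on the double bond, and vary in the group on a double-bond carbon of 3,6-dihydropyridazine, with a fixed methyl group on the saturated ring carbon on the far side of the double bond. A barrier counts from the minimum at the reactant end of the path; all energies are electronic, at ωB97M-V/def2-TZVP//B3LYP-D3(BJ)/def2-SVP in the gas phase. From 11.6 kcal/mol to 12.9 kcal/mol run the middle eight tenths of the card's barriers; the median of all is 12.3 kcal/mol. The card's test on itself: each member is left out in turn and given the median of the others; the mean absolute error is 0.5 kcal/mol, and 97% of the estimates lie within two kcal/mol. The card's estimate for this reaction, made without it, comes to 12.3 kcal/mol. Its calculated barrier is 12.5 kcal/mol. Among the card's barriers this one lies inside the span that holds eight of ten. At 0.2 kcal/mol too low, the estimate's miss is smaller than the card's mean error of 0.5 kcal/mol. At the saddle point, for C7-N2 the card's middle eight tenths run from 1.84 Å to 1.90 Å, the card's estimate is 1.87 Å, the calculated length 1.89 Å; for C6-N8 the card's middle eight tenths run from 1.74 Å to 1.81 Å, the card's estimate is 1.78 Å, the calculated length 1.77 Å. By how far its bonds have changed, this is an early transition state.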